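One group separates the two structures on our board: the ring substituent is methoxycarbonyl in one and difluoromethyl in the other. Here is the methoxycarbonyl member as a reaction, `COC(=O)c1ccc[c:5]([O:2]/[C:6](C)=[N:9]/C)c1>>COC(=O)c1ccc[c:5]([N:9](C)[C:6](C)=[O:2])c1`, and here is the reactant of the difluoromethyl member, `C/N=C(\C)Oc1cccc(C(F)F)c1`.

Let us read the step off the drawing. O2 sits on the ring carbon C5 and on C6, C6 carries a methyl group and a double bond to N9, and N9 carries a methyl group of its own. C5-N9 forms and C5-O2 breaks, so the ring moves from oxygen to nitrogen. In the same step, O2-C6 rises to a double bond and C6-N9 drops to a single bond.

Now, where is the varied group? It stands on none of C5, O2, C6 or N9. We find it on a ring carbon meta to C5, two ring bonds away from that reacting carbon. What does this change do to the height of the barrier? Does it reach C5-N9 or C5-O2 at the saddle point? Where does the step end in each case?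

A word on convention: energies are given in electronic energy at ωB97M-V/def2-TZVP//B3LYP-D3(BJ)/def2-SVP in the gas phase, unless something else is named, and a barrier is counted from the reactant at its lowest located minimum. On the height of the step, from the methoxycarbonyl member to the difluoromethyl member the barrier in electronic energy above the reactant at its lowest located minimum at ωB97M-V/def2-TZVP//B3LYP-D3(BJ)/def2-SVP in the gas phase goes down by 2.2 kcal/mol, from 40.4 kcal/mol to 38.2 kcal/mol.

We put the two saddle points side by side. We start at C5, where both drawn bonds meet, and we ask about the incoming nitrogen: how long is C5-N9 in each member? Then the departing oxygen: how long is C5-O2? How far have these bonds come, and how evenly? Those questions need a definition: by bond order is meant the Wiberg bond order in the IAO basis, at B3LYP-D3(BJ)/def2-SVP. The two members are about the same in the C5-N9 distance, the C5-O2 distance, the mean share of their change in bond order that the two forming and breaking bonds have made and the synchronicity, all at the transition state. As for the place of the saddle point along the path, the transition state is central in both members.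

That leaves the end of the step, the products `COC(=O)c1ccc[c:5]([N:9](C)[C:6](C)=[O:2])c1` and `C[C:6](=[O:2])[N:9](C)[c:5]1cccc(C(F)F)c1`. In both, N9 bears the ring, a methyl group and the acetyl carbon C6, and O2 sits on C6 alone. What energy belongs to the whole step? The reaction energy in electronic energy between the separate, relaxed molecules of the two sides at ωB97M-V/def2-TZVP//B3LYP-D3(BJ)/def2-SVP in the gas phase for the methoxycarbonyl member, -19.3 kcal/mol, is higher than that for the difluoromethyl member, -20.6 kcal/mol.

The geometries have energies of their own as well, and there the barrier in electronic energy above the reactant at its lowest located minimum at B3LYP-D3(BJ)/def2-SVP in the gas phase for the methoxycarbonyl member, 40.0 kcal/mol, and that for the difluoromethyl member, 39.4 kcal/mol, are about the same.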